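The ring of `Clc1ccccc1[C@@H:9]1[CH:4]=[CH:3][O:7]1` holds four atoms: O7, C3, C4 and C9. C9 carries one hydrogen and a chlorophenyl group whose chlorine stands ortho to the ring's point of attachment. C3 and C4 carry one hydrogen each and share the ring's double bond, and O7 is bonded to both C3 and C9.

The step as drawn is `Clc1ccccc1[C@@H:9]1[CH:4]=[CH:3][O:7]1>>Clc1ccccc1/[CH:9]=[CH:4]/[CH:3]=[O:7]`. The step drawn here, read from left to right, is a four-electron ring opening of a 2H-oxete. O7-C9 breaks. C3-C4 drops to a single bond, C4-C9 rises to a double bond, and O7-C3 rises to a double bond. The open chain `[O:7]=[CH:3]/[CH:4]=[CH:9]/c1ccccc1Cl` has the chlorophenyl group still on C9 and an aldehyde group at its other end.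

Three questions stand open. How high is the saddle point of this step above the ring? How far does that height differ from level to level? What energy separates ring and chain at each level?

The saddle point and the minima on both sides were optimised at B3LYP-D3(BJ)/def2-SVP in the gas phase. Each of the four other levels is a single point on those structures. What follows is electronic energy at B3LYP-D3(BJ)/def2-SVP in the gas phase wherever nothing else is named, with each barrier counted from the reactant at its lowest located minimum.

The shifts come first. The opening single point keeps the basis set of the optimisation, and in electronic energy in the gas phase, the change from B3LYP-D3(BJ)/def2-SVP to B3LYP/def2-SVP//B3LYP-D3(BJ)/def2-SVP moves the barrier, counted from the reactant at its lowest located minimum, by 0.2 kcal/mol, which counts as about the same. A new basis set comes in next, and in electronic energy in the gas phase, the change from B3LYP-D3(BJ)/def2-SVP to B3LYP/6-31G(d)//B3LYP-D3(BJ)/def2-SVP lowers the barrier, counted from the reactant at its lowest located minimum, by 1.2 kcal/mol (this shift includes the effect of dropping the dispersion correction). That basis set stays for the third single point, where in electronic energy in the gas phase, the change from B3LYP-D3(BJ)/def2-SVP to M06-2X/6-31G(d)//B3LYP-D3(BJ)/def2-SVP raises the barrier, counted from the reactant at its lowest located minimum, by 8.0 kcal/mol. The fourth returns to the basis set of the optimisation, and in electronic energy in the gas phase, the change from B3LYP-D3(BJ)/def2-SVP to PBE0-D3(BJ)/def2-SVP//B3LYP-D3(BJ)/def2-SVP raises the barrier, counted from the reactant at its lowest located minimum, by 3.9 kcal/mol.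

Now the barriers themselves, in the same order. The ring opening has a barrier of 18.5 kcal/mol in electronic energy above the reactant at its lowest located minimum at B3LYP-D3(BJ)/def2-SVP in the gas phase. The opening single point assigns it a barrier of 18.3 kcal/mol in electronic energy above the reactant at its lowest located minimum at B3LYP/def2-SVP//B3LYP-D3(BJ)/def2-SVP in the gas phase. The second single point gives the saddle point a barrier of 17.3 kcal/mol in electronic energy above the reactant at its lowest located minimum at B3LYP/6-31G(d)//B3LYP-D3(BJ)/def2-SVP in the gas phase. The third yields a barrier of 26.5 kcal/mol in electronic energy above the reactant at its lowest located minimum at M06-2X/6-31G(d)//B3LYP-D3(BJ)/def2-SVP in the gas phase. The fourth comes out with a barrier of 22.4 kcal/mol in electronic energy above the reactant at its lowest located minimum at PBE0-D3(BJ)/def2-SVP//B3LYP-D3(BJ)/def2-SVP in the gas phase.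

The step from ring to chain remains to be measured, again in the same order. The optimised structures have a -32.4 kcal/mol reaction energy in electronic energy between the separate, relaxed molecules of the two sides at B3LYP-D3(BJ)/def2-SVP in the gas phase. The opening single point assigns the step a -32.9 kcal/mol reaction energy in electronic energy between the separate, relaxed molecules of the two sides at B3LYP/def2-SVP//B3LYP-D3(BJ)/def2-SVP in the gas phase. The second yields a -33.2 kcal/mol reaction energy in electronic energy between the separate, relaxed molecules of the two sides at B3LYP/6-31G(d)//B3LYP-D3(BJ)/def2-SVP in the gas phase. The third gives the ring opening a -26.4 kcal/mol reaction energy in electronic energy between the separate, relaxed molecules of the two sides at M06-2X/6-31G(d)//B3LYP-D3(BJ)/def2-SVP in the gas phase. The fourth comes out with a -27.5 kcal/mol reaction energy in electronic energy between the separate, relaxed molecules of the two sides at PBE0-D3(BJ)/def2-SVP//B3LYP-D3(BJ)/def2-SVP in the gas phase.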